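`C[C:8](/[N:2]=[CH:5]\O)=[C:6](/C)N`

Four atoms make up the ring of reacting atoms at the saddle point: C5, N2, C8 and C6. In the open reactant `C[C:8](/[N:2]=[CH:5]\O)=[C:6](/C)N` three links of that set already exist as a chain. C5 is doubly bonded to N2, N2 is singly bonded to C8, and C8 is doubly bonded to C6. C5 carries the hydroxyl group, C8 a methyl group, C6 a methyl group and the amino group. The two chain ends, C5 and C6, are unbonded.

To reach `C[C:8]1=[N:2][CH:5](O)[C:6]1(C)N` the chain ends have to meet. C6-C5 forms as the new bond. C8-C6 drops to a single bond. C8-N2 rises to a double bond. C5-N2 drops to a single bond. So one double bond is spent on the ring closure, the other moves one place along, and C6 ends up with four single bonds.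

Note to self on the set-up: the saddle point and the minima on both sides were optimised at B3LYP-D3(BJ)/def2-SVP, and every other level is a single point on those geometries.

Questions to carry forward. How high is the climb to this four-membered closure? How much does the number move when the level changes? Does the reaction energy move along with it?

Convention before any energy: what follows is electronic energy at B3LYP-D3(BJ)/def2-SVP in the gas phase wherever nothing else is named, with each barrier counted from the minimum at the reactant end of the path.

For the climb, the calculation gives that the barrier in electronic energy above the minimum at the reactant end of the path in the gas phase, always with the saddle point and the minima on both sides as optimised at B3LYP-D3(BJ)/def2-SVP, comes to 50.4 kcal/mol at B3LYP-D3(BJ)/def2-SVP, 50.3 kcal/mol at B3LYP/def2-SVP, 52.0 kcal/mol at M06-2X/def2-TZVP and 50.2 kcal/mol at ωB97M-V/def2-TZVP.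

Next the reaction energies, same order of levels. The calculation gives a 14.9 kcal/mol reaction energy in electronic energy between the minima at the two ends of the path at B3LYP-D3(BJ)/def2-SVP in the gas phase. Next comes a 14.4 kcal/mol reaction energy in electronic energy between the minima at the two ends of the path at B3LYP/def2-SVP//B3LYP-D3(BJ)/def2-SVP in the gas phase. Then the calculation gives a 12.5 kcal/mol reaction energy in electronic energy between the minima at the two ends of the path at M06-2X/def2-TZVP//B3LYP-D3(BJ)/def2-SVP in the gas phase. The remaining level gives a 9.4 kcal/mol reaction energy in electronic energy between the minima at the two ends of the path at ωB97M-V/def2-TZVP//B3LYP-D3(BJ)/def2-SVP in the gas phase.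

Now the shifts of the barrier, one level at a time. Set against B3LYP-D3(BJ)/def2-SVP, B3LYP/def2-SVP//B3LYP-D3(BJ)/def2-SVP moves the barrier, counted from the minimum at the reactant end of the path, by 0.0 kcal/mol, which counts as about the same, both in electronic energy in the gas phase. Set against B3LYP-D3(BJ)/def2-SVP, M06-2X/def2-TZVP//B3LYP-D3(BJ)/def2-SVP raises the barrier, counted from the minimum at the reactant end of the path, by 1.6 kcal/mol, both in electronic energy in the gas phase. Set against B3LYP-D3(BJ)/def2-SVP, ωB97M-V/def2-TZVP//B3LYP-D3(BJ)/def2-SVP moves the barrier, counted from the minimum at the reactant end of the path, by 0.2 kcal/mol, which counts as about the same, both in electronic energy in the gas phase.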